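Look first at the four-membered ring of `C[C:1]1(C)[C:2](=O)[O:7][C@@H:9]1C1CC1` and read off what sits on it. C1 carries two methyl groups. C2 is the carbonyl carbon of the ring, and it is bonded to C1 and to the ring oxygen O7. C9 links O7 back to C1, and it carries a cyclopropyl group and one hydrogen. So you have a ring of two substituted carbons, a carbonyl carbon and an oxygen.

What is drawn to happen to this ring? The whole step is written as `C[C:1]1(C)[C:2](=O)[O:7][C@@H:9]1C1CC1>>C[C:1](C)=[C:2]=O.C1CC1[CH:9]=[O:7]`.

As drawn, from left to right, this step is a [2+2] cycloreversion of a beta-lactone to a ketene and a carbonyl compound.

Which bonds change? C1-C9 breaks, and O7-C2 breaks. C1-C2 rises to a double bond in `CC(C)=C=O`, and C9-O7 rises to a double bond in `O=CC1CC1`. The ring is gone on the right of the arrow, and two separate molecules stand in its place.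

With only these drawings in hand, what would you expect? The forecaster expected one stage, with a single transition state on the path. The forecaster reasoned that O7-C2 would stretch first and that C1-C9 would lag. It reasoned, probably mistakenly, that the alkoxide-like oxygen on C9 would be stabilised by the adjacent cyclopropyl group, a donor known for stabilising a neighbouring positive charge rather than a negative one. It reasoned that acylium-like character at C2 would be stabilised by conjugation into the emerging ketene. The forecaster argued that C1-C9 should lag because its two carbons would gain stabilisation only once the new double bonds were nearly formed. The forecaster judged the step endothermic, so the transition state should lie late. The forecaster reasoned that the four-membered ring should ease the barrier, while breaking two single bonds should still cost energy. The forecaster concluded with one figure for the barrier.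

Now you can walk along the path with the calculation, keeping two things in view: the energy, and the two ring bonds that must break. Before you set out, the level is B3LYP-D3(BJ)/def2-SVP in the gas phase and the energies are given in electronic energy, unless something else is named; a barrier is counted from the minimum at the reactant end of the path. The bond orders are of Wiberg's kind, in the IAO basis.

Take those two ring bonds and read them near the start of the stretch in which the bonds change.

At 1% of the stretch of the path in which the bonds change the electronic energy at B3LYP-D3(BJ)/def2-SVP in the gas phase is 17.1 kcal/mol above the minimum at the reactant end of the path, with C1-C9 at 1.63 Å (bond order 0.90), O7-C2 at 1.37 Å (1.00).

Where does the transition state lie? The transition state comes at 70% of the stretch of the path in which the bonds change. Look at the same two ring bonds there, and at the energy of the molecule.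

At 70% of the stretch of the path in which the bonds change the electronic energy at B3LYP-D3(BJ)/def2-SVP in the gas phase is 52.6 kcal/mol above the minimum at the reactant end of the path, with C1-C9 at 2.52 Å (bond order 0.25), O7-C2 at 1.65 Å (0.57).

The point at 70% of that stretch is not the path's end: its energy stands 27.9 kcal/mol above the minimum at the product end of the path.

The step comes with a reaction energy of 24.7 kcal/mol in electronic energy between the minima at the two ends of the path at B3LYP-D3(BJ)/def2-SVP in the gas phase.

How high is the pass you have just crossed? The step has a barrier of 52.6 kcal/mol in electronic energy above the minimum at the reactant end of the path at B3LYP-D3(BJ)/def2-SVP in the gas phase. Beside it stands a barrier of 59.2 kcal/mol in electronic energy above the minimum at the reactant end of the path at ωB97M-V/def2-TZVP//B3LYP-D3(BJ)/def2-SVP in the gas phase. On the height of the pass, the blind forecast of 42.0 kcal/mol for the barrier in electronic energy above the minimum at the reactant end of the path at B3LYP-D3(BJ)/def2-SVP in the gas phase lies 10.6 kcal/mol under the calculated value.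

And do the two breaking bonds change together or one after the other? For the answer, follow each bond on its own along the stretch. C1-C9 reaches half of its change at 53% of the stretch of the path in which the bonds change. O7-C2 reaches half of its change at 72% of that stretch. At the transition state, C1-C9 is further along than O7-C2. Concerning the sequence, the blind forecast that O7-C2 would change before C1-C9 along the path has the numbers leaning against it: they put C1-C9 ahead, though not by enough on every measure for a firm call.

Two questions remain for you: the place of the saddle point, and the number of stages. As for that place, the forecast that the transition state would be late holds: judged by how far the bond changes have come, the transition state is late. The forecast that the path would run in one stage holds: the path runs in one stage.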